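`CC(=O)[N-:2][N+:4](C)=[CH2:5].N#CC[C:1]#[CH:9]>>CC(=O)[N:2]1[N:4](C)[CH2:5][C:1](CC#N)=[CH:9]1`

`CC(=O)[N-:2][N+:4](C)=[CH2:5].N#Cc1cccc([C:1]#[CH:9])c1>>CC(=O)[N:2]1[N:4](C)[CH2:5][C:1](c2cccc(C#N)c2)=[CH:9]1`

As drawn, from left to right, either reaction is a 1,3-dipolar cycloaddition of an azomethine imine to an alkyne.

The single change between the two structures is the group on C1 of the alkyne: the cyanomethyl member carries a cyanomethyl group there, and the 3-cyanophenyl member carries a 3-cyanophenyl group. In the cyanomethyl member, a methylene carbon joins the cyano group to C1. In the 3-cyanophenyl member, a benzene ring is bonded directly to C1 and holds its cyano group meta to that bond. The azomethine imine is the same molecule in both members. Its reacting chain runs from C5 through N4 to N2. C5 is a methylene end doubly bonded to N4, N4 bears a methyl group and the formal positive charge, and N2 bears an acetyl group and the formal negative charge. Both alkynes are terminal, with a hydrogen on C9. In both reactions two bonds form: C5-C1 and N2-C9. C5-N4 drops to a single bond, C1-C9 drops to a double bond, and no bond breaks. The changed group sits directly on C1, an atom that takes part in a new bond. Each product is a neutral five-membered ring of two adjacent nitrogens and three carbons. In that ring, C1 keeps the changed group and its double bond to C9, and C5 is a methylene between N4 and C1.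

Every barrier below is an electronic energy at B3LYP-D3(BJ)/def2-SVP; the zero of both barriers is the separated molecules; both media use one set of geometries, optimised in the gas phase; a gap is called only where it is larger than 1.0 kcal/mol.

In the gas phase one finds a barrier of 6.1 kcal/mol for the cyanomethyl member and of 7.2 kcal/mol for the 3-cyanophenyl member; the cyanomethyl member's is the lower by 1.1 kcal/mol.

In a conductor-like polarizable continuum model of acetonitrile the calculation gives 9.8 kcal/mol for the cyanomethyl member and 9.6 kcal/mol for the 3-cyanophenyl member: the two lie 0.2 kcal/mol apart, too close to call.

Set against the gas phase, the conductor-like model of acetonitrile moves the cyanomethyl member's barrier by +3.7 kcal/mol and the 3-cyanophenyl member's by +2.4 kcal/mol; the gap, the 3-cyanophenyl member's barrier less the cyanomethyl member's, goes from +1.1 kcal/mol to -0.2 kcal/mol: a move of 1.3 kcal/mol.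

Across 150 counted pairs of 171 reactions in this class, a barrier's move has a median size of 3.3 kcal/mol, a gap's move one of 0.6 kcal/mol, and eight of ten gaps move by no more than 1.2 kcal/mol; of the 104 pairs whose gap is called in the gas phase, the order in the conductor-like model of acetonitrile is the same in 83, the reverse in none and too close to call in 21; this pair is among those counted.

If a further pair of this class is in question, what the gap is in the gas phase serves as the estimate in the conductor-like model of acetonitrile, and eight of ten stay within 1.2 kcal/mol of that; against a gap's 0.6 kcal/mol, a barrier's own median move is 3.3 kcal/mol: twice as much or more; the 1.2 kcal/mol comes from the spread of the gaps' moves and says nothing of the error of the continuum model.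

Worked on this pair: a move of 1.3 kcal/mol, beyond the allowance of 1.2 kcal/mol; the order of the two is called in the gas phase and too close to call in the conductor-like model of acetonitrile.

How often such an estimate holds was counted on some computed cases of the class; for further cases it may hold less often.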